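The bonds to be made in `O=[C:3]=[CH:4]Br.CC(C)(C)[CH:7]=[O:9]>>CC(C)(C)[C@H:7]1[C@H:4](Br)[C:3](=O)[O:9]1` are C4-C7 and C3-O9. As drawn, from left to right, this step is a [2+2] cycloaddition of a ketene with a carbonyl compound to a beta-lactone. Each of these two new bonds joins an atom of one molecule to an atom of the other. C4-C3 drops to a single bond, and C7-O9 drops to a single bond; the atoms of each pair stay joined. The ketene `O=[C:3]=[CH:4]Br` holds two cumulated double bonds: the unlabelled oxygen is double-bonded to C3, and C3 is double-bonded to C4. C3 carries no hydrogen and no other substituent. C4 bears one hydrogen and one bromine atom. The carbonyl compound `CC(C)(C)[CH:7]=[O:9]` is an aldehyde. Its carbonyl carbon C7 is double-bonded to O9 and bears one hydrogen and a tert-butyl group, a quaternary carbon with three methyl groups. O9 bears no further substituent. Both molecules are neutral, and neither contains a ring as drawn. The four reacting atoms come from one double bond of each molecule: C3 and C4 from the ketene, C7 and O9 from the aldehyde. The product `CC(C)(C)[C@H:7]1[C@H:4](Br)[C:3](=O)[O:9]1` contains a new four-membered ring of C3, C4, C7 and O9. In it, C3 keeps the unlabelled oxygen as a carbonyl group and now bears O9 as well. C4 bears the bromine atom and its hydrogen, and C7 bears the tert-butyl group and its hydrogen. C4 and C7 are stereocentres, each drawn with a defined configuration. Electronic energies in the gas phase, barriers from the separated molecules; both levels on geometries from B3LYP-D3(BJ)/def2-SVP. +2.4 kcal/mol: by so much this step's barrier moves from B3LYP-D3(BJ)/def2-SVP, 13.3 kcal/mol, to B3LYP-D3(BJ)/def2-TZVP, 15.7 kcal/mol. In its class, 357 steps computed alike, the same change comes to +3.0 kcal/mol in the median and to between +2.2 kcal/mol and +4.1 kcal/mol in eight of ten: this step lies inside that span. For a next step of this class computed alike: add the class's median to the barrier at B3LYP-D3(BJ)/def2-SVP and allow for 1.1 kcal/mol: so near the sum came to the barrier at B3LYP-D3(BJ)/def2-TZVP in eight of ten or more of these steps. Tried on this step: 16.3 kcal/mol expected, 15.7 kcal/mol found at B3LYP-D3(BJ)/def2-TZVP: off by 0.6 kcal/mol, inside the allowance.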